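The forecaster could see the drawn structures, the list of bonds that change, the level and the medium; it could see no number of the calculation. The reactant `O=C[C@@H:5]([C:7]#[CH:9])[CH2:6][OH:4]` bears on C5 an aldehyde group, an ethynyl group made of C7 and C9, and a hydroxymethyl group made of C6, O4 and H4. The products are `O=C[CH:5]=[C:7]=[CH2:9]` and `[O:4]=[CH2:6]`. Between the two drawings C9-H4 forms, while O4-H4 breaks and C6-C5 breaks. O4-C6 rises to a double bond, C5-C7 rises to a double bond, and the triple bond C7-C9 becomes a double bond. The six reacting atoms H4, O4, C6, C5, C7 and C9 form a ring at the transition state.

The forecaster reasoned that the aldehyde group on C5 would be conjugated with the emerging allene. It thought that some of this stabilisation should be felt at the transition state, since C5 would be developing double-bond character there. That effect was expected to pull the barrier down somewhat. The forecaster mistakenly argued that an alkyne would be a poorer acceptor of hydrogen than an alkene, because the terminal carbon would have to rehybridise; in fact an alkene's terminal carbon must rehybridise too, and alkynes are not generally poorer acceptors in such reactions. It concluded from that mistaken premise that the barrier should stay high. For the geometry, the forecaster pictured a carbon-carbon bond that would be markedly stretched. The oxygen-hydrogen bond was expected to be stretched as well but partly intact. The forecaster judged that neither change would be far advanced nor barely begun, so that the transition state should lie centrally between the two sides.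

Bond orders (Wiberg, IAO basis) and IAO charges are ours, at B3LYP-D3(BJ)/def2-SVP on the geometries of the data set of Grambow, Pattanaik and Green, as is any energy named at that level. The saddle point and the energies at ωB97X-D3/def2-TZVP are that set's own: electronic energies in the gas phase, each side as the set optimised it, the molecules of a side together as one complex. The set checked that the motion of the imaginary mode fits the bonds that change, and it reports no path followed down from the saddle point.

The geometry comes before the energies. The hydroxyl bond appears as O4-H4 measuring 0.96 Å in the reactant, and the optimised saddle point has O4-H4 measuring 1.25 Å at the transition state. The forecast of 1.25 Å for O4-H4 came out exactly right, which counts as a hit. The carbon-carbon bond to the hydroxymethyl group appears as C6-C5 measuring 1.54 Å in the reactant and as C6-C5 measuring 2.10 Å at the transition state. On this distance, the forecast of 2.15 Å for C6-C5 came out 0.05 Å too long, which counts as a hit. The new bond to hydrogen is found as C9-H4 measuring 1.33 Å, beside C9-H4 measuring 1.09 Å in the products' complex. The vibrational analysis of the saddle point shows a single imaginary frequency of 1313i cm-1.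

The bond orders tell how far each change has come: C9-H4 has made 46% of its change in bond order at the transition state, O4-H4 has made 51% of its change in bond order, and C6-C5 has made 58% of its change in bond order. Across these bonds, the three forming and breaking bonds have made 52% of their change in bond order on average. As to the place of the saddle point between the two sides, the blind forecast that the transition state would be central holds: the saddle point is central.

The energies remain. The calculation gives a reaction energy that comes to 10.0 kcal/mol. For the way back it has a reverse barrier above the products' complex that comes to 33.8 kcal/mol. In the forward direction stands a barrier above the reactant that comes to 43.9 kcal/mol. Here the blind forecast of 42.0 kcal/mol for the barrier came out 1.9 kcal/mol too low, which counts as a hit.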